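Student: For the step `C/[N:4]=[CH:6]/[CH:5]=[C:1](/c1ccco1)[O:9][SiH:7](C)C>>C[N:4](/[CH:6]=[CH:5]\[C:1](c1ccco1)=[O:9])[SiH:7](C)C`, how high is the barrier, and what happens to that number when I change the level of theory?

Tutor: Let us begin with the bonds that have to be made and broken. N4-Si7 has to form and O9-Si7 has to break. The silicon, with its hydrogen and its two methyl groups, leaves O9 and ends up on N4. Three carbons, C1, C5 and C6, lie between those two atoms, and the chain between them has to be rewritten. N4-C6 drops to a single bond, C6-C5 rises to a double bond, C5-C1 drops to a single bond, and C1-O9 rises to a double bond. The furan ring stays on C1 throughout, and the methyl group stays on N4.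

The step drawn here, read from left to right, is a 1,5-shift of a silyl group from oxygen to nitrogen.

The saddle point and the minima on both sides were optimised at B3LYP-D3(BJ)/def2-SVP, and each other level named below is a single point on those geometries. Two questions are open. How high does the saddle point lie above the reactant? And how large is the difference from one level to the next?

For what follows, energies are given in electronic energy at B3LYP-D3(BJ)/def2-SVP in the gas phase, unless something else is named, and a barrier is counted from the reactant at its lowest located minimum. The step has a barrier in electronic energy above the reactant at its lowest located minimum at B3LYP-D3(BJ)/def2-SVP in the gas phase that comes to 5.8 kcal/mol. Take a second basis set with the same functional, and the step has a barrier in electronic energy above the reactant at its lowest located minimum at B3LYP-D3(BJ)/def2-TZVP//B3LYP-D3(BJ)/def2-SVP in the gas phase that comes to 6.6 kcal/mol. A different functional on that same basis set gives the step a barrier in electronic energy above the reactant at its lowest located minimum at PBE0-D3(BJ)/def2-TZVP//B3LYP-D3(BJ)/def2-SVP in the gas phase that comes to 4.4 kcal/mol. The remaining two levels differ from the geometry's own in both functional and basis set. One of them gives a barrier in electronic energy above the reactant at its lowest located minimum at M06-2X/6-31G(d)//B3LYP-D3(BJ)/def2-SVP in the gas phase that comes to 6.0 kcal/mol, and the other gives a barrier in electronic energy above the reactant at its lowest located minimum at ωB97X-D/6-311+G(d,p)//B3LYP-D3(BJ)/def2-SVP in the gas phase that comes to 6.4 kcal/mol.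

Now the two ends of the step: where does the product lie against the reactant? Starting again from the geometry's own level, the step has a 0.7 kcal/mol reaction energy in electronic energy between the separate, relaxed molecules of the two sides at B3LYP-D3(BJ)/def2-SVP in the gas phase. Next come a 1.4 kcal/mol reaction energy in electronic energy between the separate, relaxed molecules of the two sides at B3LYP-D3(BJ)/def2-TZVP//B3LYP-D3(BJ)/def2-SVP in the gas phase and a 0.7 kcal/mol reaction energy in electronic energy between the separate, relaxed molecules of the two sides at PBE0-D3(BJ)/def2-TZVP//B3LYP-D3(BJ)/def2-SVP in the gas phase. The final two entries are a 1.6 kcal/mol reaction energy in electronic energy between the separate, relaxed molecules of the two sides at M06-2X/6-31G(d)//B3LYP-D3(BJ)/def2-SVP in the gas phase and a -1.5 kcal/mol reaction energy in electronic energy between the separate, relaxed molecules of the two sides at ωB97X-D/6-311+G(d,p)//B3LYP-D3(BJ)/def2-SVP in the gas phase.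

That leaves the gap between each level's barrier and the barrier at the geometry's own level, taken in the same order as before. Going from B3LYP-D3(BJ)/def2-SVP to B3LYP-D3(BJ)/def2-TZVP//B3LYP-D3(BJ)/def2-SVP, in electronic energy in the gas phase, moves the barrier, counted from the reactant at its lowest located minimum, by 0.7 kcal/mol, which counts as about the same. Next, going from B3LYP-D3(BJ)/def2-SVP to PBE0-D3(BJ)/def2-TZVP//B3LYP-D3(BJ)/def2-SVP, in electronic energy in the gas phase, lowers the barrier, counted from the reactant at its lowest located minimum, by 1.5 kcal/mol. Then, going from B3LYP-D3(BJ)/def2-SVP to M06-2X/6-31G(d)//B3LYP-D3(BJ)/def2-SVP, in electronic energy in the gas phase, moves the barrier, counted from the reactant at its lowest located minimum, by 0.2 kcal/mol, which counts as about the same. Lastly, going from B3LYP-D3(BJ)/def2-SVP to ωB97X-D/6-311+G(d,p)//B3LYP-D3(BJ)/def2-SVP, in electronic energy in the gas phase, moves the barrier, counted from the reactant at its lowest located minimum, by 0.5 kcal/mol, which counts as about the same.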